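Only the structures, the bonds that change, the level, the medium and the question lay before the forecaster. Energies, lengths and charges from the calculation lay out of its sight. The drawn step is `C[Si:8](C)(C)[N:6]1CCC[C:4]1=[O:3]>>C[Si:8](C)(C)[O:3][C:4]1=[N:6]CCC1`.

As drawn, from left to right, this step is a 1,3-shift of a silyl group from nitrogen to oxygen.

What can be read from the drawing? The ring of the reactant is five-membered and holds one nitrogen. Si8 carries three methyl groups and stands on the ring nitrogen N6. C4 is the ring carbon next to N6, and it bears O3 as a carbonyl oxygen. Si8-N6 breaks and Si8-O3 forms. As drawn, N6-C4 rises to a double bond and C4-O3 drops to a single bond. The silyl group stays on the same molecule, and the ring keeps its size.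

What route would the silicon take? The forecaster pictured it swinging across the amide unit through a cyclic arrangement with N6, C4, O3 and Si8 all bonded at once. Silicon should be pentacoordinate at that point. The three methyl groups should spread out, while the departing nitrogen and the incoming oxygen should take the two remaining sites.

What would such a passage cost? The forecaster reasoned that closing the cyclic frame and bending the amide unit would be the expense, and that the ease of hypervalent silicon would hold that expense down.

What would the saddle point look like? The forecaster judged the two sides of the step to be close in stability, and it reasoned that silicon would bind both partners well. Si8-N6 should be stretched beyond its normal length yet still unbroken. Si8-O3 should be well advanced yet still longer than a normal single bond. The forecaster assumed that the oxygen contact would be somewhat shorter than the nitrogen contact since oxygen is the smaller atom. The forecaster concluded that the transition state would be central.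

Where do the two ends of the path lie against each other? What follows is electronic energy at ωB97M-V/def2-TZVP on geometries from B3LYP-D3(BJ)/def2-SVP in the gas phase wherever nothing else is named, with each barrier counted from the minimum at the reactant end of the path. The calculation gives a reaction energy of 4.2 kcal/mol in electronic energy between the minima at the two ends of the path at ωB97M-V/def2-TZVP//B3LYP-D3(BJ)/def2-SVP in the gas phase. At this level the two sides lie further apart in energy than the forecaster judged, with the product the higher.

How high is the saddle point? In the calculation, keeping the structures of the saddle point and of the minima on both sides as B3LYP-D3(BJ)/def2-SVP gave them, the barrier in electronic energy above the minimum at the reactant end of the path in the gas phase is 27.6 kcal/mol at B3LYP-D3(BJ)/def2-SVP, 26.1 kcal/mol at M06-2X/def2-TZVP, 27.7 kcal/mol at ωB97X-D/def2-SVP, 26.8 kcal/mol at ωB97X-D/def2-TZVP and 24.2 kcal/mol at ωB97M-V/def2-TZVP. The blind forecast of 28.0 kcal/mol for the barrier in electronic energy above the minimum at the reactant end of the path at ωB97M-V/def2-TZVP//B3LYP-D3(BJ)/def2-SVP in the gas phase came out 3.8 kcal/mol too high.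

Does a continuum around the molecule move this barrier? Going from the gas phase to a conductor-like polarizable continuum model of acetonitrile at B3LYP-D3(BJ)/def2-SVP, in electronic energy, raises the barrier, counted from the reactant at its lowest located minimum, by 1.6 kcal/mol. Going from the gas phase to the SMD (solvation model based on density) continuum model of acetonitrile at B3LYP-D3(BJ)/def2-SVP, in electronic energy, moves the barrier, counted from the reactant at its lowest located minimum, by 1.0 kcal/mol, which counts as about the same. Next, the other medium: going from the gas phase to a conductor-like polarizable continuum model of toluene at B3LYP-D3(BJ)/def2-SVP, in electronic energy, moves the barrier, counted from the reactant at its lowest located minimum, by 0.8 kcal/mol, which counts as about the same. Then the second model of it: going from the gas phase to the SMD (solvation model based on density) continuum model of toluene at B3LYP-D3(BJ)/def2-SVP, in electronic energy, moves the barrier, counted from the reactant at its lowest located minimum, by 0.4 kcal/mol, which counts as about the same.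

What happens at silicon on the nitrogen side? The path opens with Si8-N6 at 1.80 Å at the reactant end of the path and reaches Si8-N6 at 2.09 Å at the transition state. The forecast of 2.05 Å for Si8-N6 came out 0.04 Å too short, which counts as a hit.

And on the oxygen side? Set against Si8-O3 at 1.73 Å at the product end of the path, the saddle point has Si8-O3 at 2.02 Å at the transition state. The forecast of 1.95 Å for Si8-O3 came out 0.07 Å too short, which counts as a hit.

The state of the bonds at the saddle point comes next, and by bond order is meant the Wiberg bond order in the IAO basis, by charge the IAO charge, at B3LYP-D3(BJ)/def2-SVP. Around silicon the calculation finds a bond order of 0.39 for Si8-O3 at the transition state and a bond order of 0.43 for Si8-N6. Around C4 stand a bond order of 1.52 for N6-C4 and a bond order of 1.34 for C4-O3.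

The charges come in pairs, each atom at the start of the path and at the saddle point. At silicon they are 1.20 e on Si8 at the reactant end of the path and 1.21 e on Si8 at the transition state. Next come -0.45 e on N6 at the reactant end of the path and -0.38 e on N6 at the transition state. Then come -0.49 e on O3 at the reactant end of the path and -0.53 e on O3 at the transition state.

Where along the change does the saddle point stand? Si8-O3 stands at 55% of its change in bond order. Si8-N6 stands at 45% of its change in bond order. The two forming and breaking bonds have made 50% of their change in bond order on average. The structure there has a synchronicity of 0.90 at the transition state. The path runs in one stage. The blind forecast that the transition state would be central holds: the saddle point is central.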